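`C[CH:9]1O[C:1](N)=[C:8](O)[C:4]1=[O:7]`

A: The forecaster thought first of a migration: it pictured C9 swinging from the ketone carbon C4 over to C1. The reactant is `C[CH:9]1O[C:1](N)=[C:8](O)[C:4]1=[O:7]`, a five-membered ring with one ring oxygen.

B: Let me read the drawing. C9 bears the methyl group and is joined to the ring oxygen and to C4. C1 bears the amino group and the same ring oxygen. C8 bears the hydroxyl group and lies between C1 and C4. O7 is the carbonyl oxygen on C4.

A: Right. The product is `C[CH:9]1O[C:1]1(N)[C:8](O)=[C:4]=[O:7]`. C9-C1 forms and C9-C4 breaks. C9, the ring oxygen and C1 then make a three-membered ring. C1-C8 drops to a single bond, and C8-C4 rises to a double bond, so C8, C4 and O7 carry two double bonds in a row.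

B: Which atoms make up the reacting ring at the saddle point?

A: Four of them: C9, C1, C8 and C4.

B: What did the forecaster make of the energetics?

A: The forecaster judged the product to be poorer in energy than the reactant on every count. It reasoned that a three-membered ring would replace a comfortable five-membered one. It thought that the amino group would give up its conjugation with the double bond. It argued that the cumulated group at C4 should be costly to make. The forecaster also reasoned that a saturated carbon moving between two carbon ends should have a high intrinsic cost, because it would have to be partly bonded to both ends. In the forecaster's view the amino and hydroxyl groups could help only slightly.

B: And the geometry?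

A: The forecaster inferred from a climbing reaction that the transition state should look like the product. The new bond was expected to be fairly short, and the breaking bond was expected to be well stretched.

B: Then the geometry comes next. How long is the new bond at the saddle point?

A: The calculation gives C9-C1 measuring 1.79 Å at the transition state. On that length: the forecast of 1.85 Å for C9-C1 is 0.06 Å longer than the calculated value and counts as a hit.

B: And the bond to C4?

A: It starts with C9-C4 measuring 1.54 Å at the reactant end of the path, and the calculation then finds C9-C4 measuring 2.32 Å at the transition state. On that length: the forecast of 2.15 Å for C9-C4 is 0.17 Å shorter than the calculated value.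

B: How far have the two bonds come in bond order?

A: A convention is needed: charges are IAO charges and bond orders are Wiberg bond orders in the IAO basis, at B3LYP-D3(BJ)/def2-SVP. By that count, C9-C1 stands at 52% of its change in bond order at the transition state, and C9-C4 stands at 76% of its change in bond order.

B: What of the average?

A: On average the two forming and breaking bonds stand at 64% of their change in bond order. On the position of the saddle point: the blind forecast that the transition state would be late holds: this is a late transition state.

B: Does the path have any stop on the way?

A: The path runs in one stage, and the saddle point has a single imaginary frequency of 441i cm-1.

B: Now the energies. Under which convention?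

A: Here the level is ωB97M-V/def2-TZVP//B3LYP-D3(BJ)/def2-SVP in the gas phase and the energies are given in electronic energy, unless something else is named; a barrier is counted from the minimum at the reactant end of the path. The calculation gives a reaction energy in electronic energy between the minima at the two ends of the path at ωB97M-V/def2-TZVP//B3LYP-D3(BJ)/def2-SVP in the gas phase that comes to 52.1 kcal/mol.

B: How high is the climb to the saddle point?

A: The calculation gives a barrier of 80.3 kcal/mol in electronic energy above the minimum at the reactant end of the path at ωB97M-V/def2-TZVP//B3LYP-D3(BJ)/def2-SVP in the gas phase. On the barrier: the blind forecast of 52.0 kcal/mol for the barrier in electronic energy above the minimum at the reactant end of the path at ωB97M-V/def2-TZVP//B3LYP-D3(BJ)/def2-SVP in the gas phase lies 28.3 kcal/mol under the calculated value.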